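`c1c([N+]([O-])=O)c(ccc1)/[CH:1]=[CH:7]/[C:5]([N:3]1[CH2:4]CN(CC[CH2:6]1)Cc1ccc(cc1)F)=[O:2]`

On one side of the moving bond, C5 holds O2 and C7. On the other, N3 holds the methylenes C4 and C6, inside a seven-membered ring. Here is my drawing: `c1c([N+]([O-])=O)c(ccc1)/[CH:1]=[CH:7]/[C:5]([N:3]1[CH2:4]CN(CC[CH2:6]1)Cc1ccc(cc1)F)=[O:2]` The moving part is C5-N3. The step is a turn about the carbon-nitrogen bond of a tertiary amide. C7 leads through an alkene to a nitrophenyl ring. A neural network potential named OrbMol v2 supplied energies and structures. First I set down the forecast made from the drawing alone.

The forecaster began with the partial double bond in C5-N3, reasoning that turning it had to break the overlap between the nitrogen lone pair and the carbonyl. At the saddle, the ring was pictured standing roughly perpendicular to the amide plane, with N3 going pyramidal. Starting from a simple dialkyl amide in the gas phase, the forecaster reasoned that the carbonyl, already conjugated with the alkene and the electron-poor nitrophenyl ring, would pull a little less on that lone pair, though the acceptor aryl group partly offset this. The mild strain of the seven-membered ring in the planar form eased on twisting, which took a little more off the barrier. Both end forms placed an unbranched methylene beside O2, and the forecaster judged them almost equal, with the end slightly above the start through a small difference in ring conformation. Losing the partial double bond, C5-N3 was expected to stretch at the saddle.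

Now the calculation. Counting starts at the starting minimum, in gas-phase electronic energy. I read a 14.0 kcal/mol barrier. The path was traced from a single starting conformer. For the barrier the guess came to 15.5 kcal/mol, 1.5 kcal/mol too high. I also note 12.9 kcal/mol for the reverse step. The step ends 1.1 kcal/mol above its start. For end minus start the guess stood at 0.3 kcal/mol, 0.8 kcal/mol too low. The potential mimics ωB97M-V in def2-TZVPD.

Now the geometry. C5-N3 moves from 1.36 Å through 1.44 Å in the transition structure to 1.36 Å. The forecast of 1.44 Å for the axis at the saddle point met the computed value. The sum of the three bond angles at N3 moves from 359° through about 340° at the saddle to 360°. C5-O2 is 1.22 Å in the form it leaves, 1.21 Å in the transition state and 1.22 Å in the form it reaches. C5-C7 runs from 1.50 Å through 1.48 Å in the transition state to 1.50 Å.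

Next I follow the ring. The side of O2 is held by C4 in the form it leaves and by C6 in the form it reaches. The torsion angle O2-C5-N3-C6 reads 66° in the transition state, against about 170° in the form it leaves and about -5° in the form it reaches. The dihedral angle O2-C5-N3-C4 moves from about 0° in the form it leaves to -65° at the transition state and to about -175° in the form it reaches. At the saddle point both groups on N3 lean toward O2, one on each face of the carbonyl plane. The group joined through C5-C7 turns as well. The twist about C5-C7 (zero when flat) goes from about 50° in the form it leaves to about 0° in the transition state and to about 60° in the form it reaches. Just one of the two paths over the top was computed.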